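Student: How much does the barrier for this ring closure between a ketene and an aldehyde depend on the level of theory?

Tutor: Let us start with the drawing, `CO[C:4](C)=[C:9]=O.C1CC1[CH:6]=[O:5]>>CO[C@:4]1(C)[C:9](=O)[O:5][C@@H:6]1C1CC1`. In `CO[C:4](C)=[C:9]=O` the carbon C4 carries a methoxy group and a methyl group and is double-bonded to C9, and C9 is double-bonded to its own oxygen. In `C1CC1[CH:6]=[O:5]` the aldehyde carbon C6 carries a hydrogen and a cyclopropyl ring and is double-bonded to O5. The product `CO[C@:4]1(C)[C:9](=O)[O:5][C@@H:6]1C1CC1` holds a four-membered ring made of C4, C9, O5 and C6. Two bonds form, C4-C6 and C9-O5. C4-C9 drops to a single bond, and C6-O5 drops to a single bond.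

Now to your question. The saddle point and the minima on both sides were optimised at B3LYP-D3(BJ)/def2-SVP in gas phase, and each other level is a single point on those structures. So three things are open. How high is the barrier at the geometry's own level? What does each other level give for this saddle point? How far does each of those stand from the first value, and in which direction?

The level is B3LYP-D3(BJ)/def2-SVP in the gas phase and the energies are given in electronic energy, unless something else is named; a barrier is counted from the separated molecules. For this step the calculation gives a 12.0 kcal/mol barrier in electronic energy above the separated molecules at B3LYP-D3(BJ)/def2-SVP in the gas phase.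

Let us take the other levels one at a time. The first single point yields a 15.3 kcal/mol barrier in electronic energy above the separated molecules at B3LYP-D3(BJ)/def2-TZVP//B3LYP-D3(BJ)/def2-SVP in the gas phase. A different functional with that basis set returns a 12.8 kcal/mol barrier in electronic energy above the separated molecules at PBE0-D3(BJ)/def2-TZVP//B3LYP-D3(BJ)/def2-SVP in the gas phase. Then come two levels that share a functional, one basis set after the other. The first of them yields a 14.6 kcal/mol barrier in electronic energy above the separated molecules at M06-2X/6-31G(d)//B3LYP-D3(BJ)/def2-SVP in the gas phase. Its partner returns a 17.5 kcal/mol barrier in electronic energy above the separated molecules at M06-2X/6-311+G(d,p)//B3LYP-D3(BJ)/def2-SVP in the gas phase. The last single point yields an 18.9 kcal/mol barrier in electronic energy above the separated molecules at ωB97X-D/def2-TZVP//B3LYP-D3(BJ)/def2-SVP in the gas phase.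

What about the two ends of the step, reactants and the four-membered ring? At the geometry's own level the calculation has a -39.4 kcal/mol reaction energy in electronic energy between the separate, relaxed molecules of the two sides at B3LYP-D3(BJ)/def2-SVP in the gas phase. In the order used above, the single points yield a -33.1 kcal/mol reaction energy in electronic energy between the separate, relaxed molecules of the two sides at B3LYP-D3(BJ)/def2-TZVP//B3LYP-D3(BJ)/def2-SVP in the gas phase. Next stands a -42.5 kcal/mol reaction energy in electronic energy between the separate, relaxed molecules of the two sides at PBE0-D3(BJ)/def2-TZVP//B3LYP-D3(BJ)/def2-SVP in the gas phase. The following level returns a -43.9 kcal/mol reaction energy in electronic energy between the separate, relaxed molecules of the two sides at M06-2X/6-31G(d)//B3LYP-D3(BJ)/def2-SVP in the gas phase. After it comes a -39.3 kcal/mol reaction energy in electronic energy between the separate, relaxed molecules of the two sides at M06-2X/6-311+G(d,p)//B3LYP-D3(BJ)/def2-SVP in the gas phase. The final entry is a -39.8 kcal/mol reaction energy in electronic energy between the separate, relaxed molecules of the two sides at ωB97X-D/def2-TZVP//B3LYP-D3(BJ)/def2-SVP in the gas phase.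

Now back to the barrier, to answer how far each level stands from the geometry's own. We keep the same order of levels. To begin, going from B3LYP-D3(BJ)/def2-SVP to B3LYP-D3(BJ)/def2-TZVP//B3LYP-D3(BJ)/def2-SVP, in electronic energy in the gas phase, raises the barrier, counted from the separated molecules, by 3.3 kcal/mol. Next, going from B3LYP-D3(BJ)/def2-SVP to PBE0-D3(BJ)/def2-TZVP//B3LYP-D3(BJ)/def2-SVP, in electronic energy in the gas phase, moves the barrier, counted from the separated molecules, by 0.8 kcal/mol, which counts as about the same. Turning to the pair with the shared functional, going from B3LYP-D3(BJ)/def2-SVP to M06-2X/6-31G(d)//B3LYP-D3(BJ)/def2-SVP, in electronic energy in the gas phase, raises the barrier, counted from the separated molecules, by 2.6 kcal/mol. For its partner, going from B3LYP-D3(BJ)/def2-SVP to M06-2X/6-311+G(d,p)//B3LYP-D3(BJ)/def2-SVP, in electronic energy in the gas phase, raises the barrier, counted from the separated molecules, by 5.5 kcal/mol. Finally, going from B3LYP-D3(BJ)/def2-SVP to ωB97X-D/def2-TZVP//B3LYP-D3(BJ)/def2-SVP, in electronic energy in the gas phase, raises the barrier, counted from the separated molecules, by 6.9 kcal/mol.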